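In `C[C@@H:5]1[O:3][CH:9]=[C:6]1c1ccncc1>>C/[CH:5]=[C:6](\c1ccncc1)[CH:9]=[O:3]`, which bonds have to be made and broken among O3, C5, C6 and C9?

As drawn, from left to right, this step is a four-electron ring opening of a 2H-oxete.

Let us take the bonds one at a time. O3-C5 breaks, and it is the one bond lost outright. No pair of atoms that stand apart in the reactant ends up joined, so the other three changes happen along bonds already present. O3-C9 rises to a double bond. C6-C5 rises to a double bond. C9-C6 drops to a single bond.

Now look at the reactant. All four labelled atoms belong to one four-membered ring, which runs from O3 to C9, on to C6, on to C5 and back to O3. O3 carries its two ring bonds and nothing else. C9 bears one hydrogen and is doubly bonded to C6. C6 bears the pyridine ring, joined through the carbon opposite the ring nitrogen. C5 is the saturated carbon of the ring: it bears a methyl group and a hydrogen, and it is a stereocentre with its configuration drawn. The pyridine ring has no labelled atom, and none of its bonds changes.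

In the product the four-membered ring is open. New in it are an aldehyde group, with O3 doubly bonded to C9 and C9 still bearing its hydrogen, and a carbon-carbon double bond between C5 and C6, drawn with the methyl group and the pyridine ring on the same side. C5 is no longer a stereocentre.

Counted from the reactant at its lowest located minimum: electronic energies, gas phase, geometries from B3LYP-D3(BJ)/def2-SVP throughout.

Between B3LYP/def2-SVP and B3LYP-D3(BJ)/def2-SVP this step's barrier moves by -0.7 kcal/mol: from 23.8 kcal/mol to 23.1 kcal/mol.

Over 206 steps of the class, computed alike, that change has a median of -0.5 kcal/mol; its middle eight tenths run from -0.9 kcal/mol to 0.0 kcal/mol: this step lies inside that span.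

The class's median move, -0.5 kcal/mol, is small: what counts on a next step of this class computed alike is the allowance: the barrier at B3LYP/def2-SVP with the median added came within 0.5 kcal/mol of the barrier at B3LYP-D3(BJ)/def2-SVP in eight of ten or more of these steps.

For this step the sum is 23.3 kcal/mol and the barrier at B3LYP-D3(BJ)/def2-SVP 23.1 kcal/mol: 0.2 kcal/mol apart, within the allowance.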